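`CCCC(C)(C)[C:9]#[CH:1].C[S:8][OH:6]`

The alkyne is terminal: C1 carries one hydrogen, and C9, its partner in the triple bond, is joined to a carbon bearing two methyl groups and a propyl chain. The other molecule is a sulfenic acid, in which S8 carries a methyl group and O6, and O6 carries H6. Drawn with its labels, the step is `CCCC(C)(C)[C:9]#[CH:1].C[S:8][OH:6]>>CCCC(C)(C)[C:9](=[CH2:1])[S@:8](C)=[O:6]`. As drawn, from left to right, this step is a syn addition of a sulfenic acid to an alkyne over five centres, giving the vinyl sulfoxide. The two molecules on the left become one on the right, an alkene with a methylene end at C1. Two bonds are new on the product side: C1-H6, which gives the terminal carbon its second hydrogen, and C9-S8, which joins the sulfur to the alkene carbon bearing the alkyl group. One bond is gone: O6-H6, with H6 passing from O6 to C1. C1-C9, triple in the alkyne, is drawn double in the product. The sulfur-oxygen link, single in the acid, is also drawn double there. S8 in the product carries the methyl group, O6 and C9, and is drawn with a defined configuration. All energies are electronic energies in the gas phase; by reaction energy is meant the difference between the separate, relaxed molecules of the two sides; the geometries come from B3LYP-D3(BJ)/def2-SVP and stay the same at both levels. From M06-2X/def2-TZVP to ωB97M-V/def2-TZVP this step's reaction energy goes from -25.8 kcal/mol to -28.6 kcal/mol; the shift is -2.8 kcal/mol. For this class (289 counted steps), the shift has its median at -2.9 kcal/mol; -3.4 kcal/mol to -2.6 kcal/mol holds eight of ten; among those counted, this step lies inside that span. Given a further step of the class, take 2.9 kcal/mol off its reaction energy at M06-2X/def2-TZVP to estimate the one at ωB97M-V/def2-TZVP, allowing 0.5 kcal/mol, as far as that span reaches from the median; the margin tells how well the one level can stand in for the other in this class, not how accurate either is. For this step the rule yields -25.8 kcal/mol less 2.9 kcal/mol, that is -28.7 kcal/mol; at ωB97M-V/def2-TZVP the calculation gives -28.6 kcal/mol; the two values lie 0.1 kcal/mol apart, inside the margin.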